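In `Br[c:1]1o[cH:5][cH:4][cH:6]1` a bromine atom sits directly on C1, which is bonded to the ring oxygen and to C6, while C5, the other carbon on that oxygen, carries a hydrogen, as do C4 and C6. In `O=C1C=C(Br)C(=O)[CH:2]=[CH:7]1` C2 and C7 are joined by a double bond, each carries a hydrogen, and each stands next to a carbonyl carbon of a six-membered ring; the bromine of this molecule lies on the ring's other carbon-carbon double bond, away from C2 and C7. The step as drawn is `Br[c:1]1o[cH:5][cH:4][cH:6]1.O=C1C=C(Br)C(=O)[CH:2]=[CH:7]1>>O=C1C=C(Br)C(=O)[C@H:2]2[C@:1]3(Br)O[C@@H:5]([CH:4]=[CH:6]3)[C@@H:7]12`. The step drawn here, read from left to right, is a Diels-Alder reaction. C1-C2 and C5-C7 form. C2-C7 drops to a single bond, as do C1-C6 and C4-C5, and C6-C4 rises to a double bond, all in the same step. At the transition state the reacting atoms form a ring of six atoms, and the shape is endo.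

One saddle point can carry several barrier numbers, all of them correct. Which number is quoted, and how far does it move when the geometries stay and the level of theory changes? Unless something else is named, barriers are counted from the separated molecules and given in electronic energy, in the gas phase, at ωB97M-V/def2-TZVP//B3LYP-D3(BJ)/def2-SVP. The calculation arrives at a barrier of 13.6 kcal/mol in electronic energy above the separated molecules at ωB97M-V/def2-TZVP//B3LYP-D3(BJ)/def2-SVP in the gas phase.

What do other levels give for the same structures? On the geometries optimised at B3LYP-D3(BJ)/def2-SVP, the saddle point's and those of the minima on both sides, the barrier in electronic energy above the separated molecules in the gas phase comes to 10.9 kcal/mol at B3LYP-D3(BJ)/def2-SVP, 10.0 kcal/mol at B3LYP-D3(BJ)/6-31G(d), 12.6 kcal/mol at ωB97X-D/def2-SVP and 13.6 kcal/mol at ωB97M-V/def2-TZVP. Each value can be set against the level that produced the geometries. From B3LYP-D3(BJ)/def2-SVP to B3LYP-D3(BJ)/6-31G(d)//B3LYP-D3(BJ)/def2-SVP the barrier, counted from the separated molecules, moves by 0.9 kcal/mol: the two values count as about the same; both barriers are in electronic energy in the gas phase. The next comparison uses the same starting level: from B3LYP-D3(BJ)/def2-SVP to ωB97X-D/def2-SVP//B3LYP-D3(BJ)/def2-SVP the barrier, counted from the separated molecules, rises by 1.7 kcal/mol; both barriers are in electronic energy in the gas phase.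

Where does the step lead? The path has a reaction energy of 2.0 kcal/mol in electronic energy between the minima at the two ends of the path at B3LYP-D3(BJ)/def2-SVP in the gas phase. The step closes with a reaction energy of -5.9 kcal/mol in electronic energy between the minima at the two ends of the path at ωB97M-V/def2-TZVP//B3LYP-D3(BJ)/def2-SVP in the gas phase.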